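The bonds to be made in `[NH:8]=[CH2:5].C#[C:6][C:4](=O)[NH2:1]>>C#[C:6][CH2:5][NH2:8].O=[C:4]=[NH:1]` are C5-C6 and N8-H1, and the bonds to be broken are C6-C4 and H1-N1. The steps of its class are taken from two public data sets and computed anew: those in which the same pattern of bonds between the same elements forms, breaks and changes in order. One partner is `[NH:8]=[CH2:5]`, methanimine, the smallest imine: C5 carries two hydrogens and a double bond to N8, and N8 carries one hydrogen. The other partner is `C#[C:6][C:4](=O)[NH2:1]`, propiolamide, a primary amide on a terminal alkyne. In it C4 is the carbonyl carbon, bonded to oxygen, to N1 and to C6. C6 is the alkyne carbon attached to C4, and the other alkyne carbon, which has no label, carries one hydrogen. N1 carries two hydrogens, H1 and a second one that stays in place. No substituent other than these hydrogens, the carbonyl oxygen and the terminal alkyne carbon stands at the reacting atoms of either partner.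

The step joins the imine carbon to the alkyne carbon: C5-C6 forms and C6-C4 breaks, so the alkynyl group passes from C4 to C5. Hydrogen H1 passes from N1 to N8: H1-N1 breaks and N8-H1 forms. C5-N8 drops to a single bond, and N1-C4 rises to a double bond. The carbonyl oxygen stays on C4, and the triple bond stays intact. At the saddle point the reacting atoms C5, C6, C4, N1, H1 and N8 form a ring of six atoms. Two molecules leave the step. In `C#[C:6][CH2:5][NH2:8]`, propargylamine, the new bond joins C5 to the alkyne, and N8 now bears two hydrogens. In `O=[C:4]=[NH:1]`, isocyanic acid, C4 stands between oxygen and N1, and N1 bears one hydrogen.

Electronic energies in the gas phase, barriers from the separated molecules; both levels on geometries from B3LYP-D3(BJ)/def2-SVP. +1.3 kcal/mol: by so much this step's barrier moves from M06-2X/def2-TZVP, 41.7 kcal/mol, to ωB97M-V/def2-TZVP, 43.0 kcal/mol. For that change the class's median is +1.9 kcal/mol over 88 steps computed alike; eight of ten lie between +0.4 kcal/mol and +2.6 kcal/mol; this step lies inside that span. What to allow for on a next step of this class computed alike: 1.5 kcal/mol around the barrier at M06-2X/def2-TZVP with the class's median added, as in eight of ten or more of these steps. On this step itself 41.7 kcal/mol with the median added gives 43.6 kcal/mol, 0.6 kcal/mol from the 43.0 kcal/mol at ωB97M-V/def2-TZVP: within that allowance; with nothing added the two barriers lie 1.3 kcal/mol apart; this step is one of the 88 steps counted.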